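Let us begin with what the forecaster could see: the structures and the bonds that change, and no number of any kind. You get the same view of the reaction as drawn: `CC(C)(C)O[C@@:9](Oc1ccccc1)([N@@H+:6]1CCC[C@H]1Cc1cc2ccc(Br)nc2[nH]1)[O-:7].[c:1]1(cccc[nH:2]1)=[O:3]>>[C@@:9]([OH:7])([N:6]1CCC[C@H]1Cc1cc2ccc(nc2[nH]1)Br)(Oc1ccccc1)OC(C)(C)C.[OH:3][c:1]1[n:2]cccc1`

The change drawn is a proton relay through 2-pyridone which converts a zwitterionic tetrahedral adduct into the neutral form.

Read the drawing with me. In the substrate, C9 carries O7 with its negative charge and N6 with its positive charge, along with a tert-butoxy and a phenoxy group. N6 bears H6. In the pyridone, N2 bears H2 and C1 bears O3. Two bonds form, O7-H2 and H6-O3, and two break, N6-H6 and N2-H2.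

What did the forecaster make of this? The forecaster reasoned that the charge-separated reactant should lie very high in energy in the gas phase. It argued that neutralising the two charges on C9 should release a large amount of energy. It thought that little heavy-atom reorganisation should be needed because O7 and N6 are geminal on C9. The main cost should be tightening the cyclic array and moving the protons. It expected the loss of zero-point energy in the moving protons to cancel much of the electronic barrier.

And the proton H2? The forecaster judged the alkoxide oxygen to be by far the strongest base present. It expected O7 to pull on H2 in the reactant and to stretch the N2-H2 bond. It expected H2 to have moved further than the ammonium proton at the saddle point. The forecaster reasoned that an exergonic step should have a fairly early transition state, so H2 should lie near the midpoint and slightly closer to N2.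

Now to the calculation: the measure is gas-phase free energy (Grimme's treatment of low modes, at 298 K and 1 atm), from the minimum at the start of the path; at the reactant end the molecules form a single complex. The origin of the structures and energies is the neural network potential OrbMol v2.

How high does the barrier lie? For this step you get a 4.1 kcal/mol barrier. The blind guess of 3.0 kcal/mol for the barrier came out 1.1 kcal/mol too low. Next comes a reaction energy of 0.9 kcal/mol from the first minimum to the last, where the products remain together as one complex. At this level and between these minima the step is slightly uphill, so the forecast of a large release of energy did not hold. Just one starting conformer and arrangement of the partners was followed.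

How far have the bonds changed? Here is the yardstick: the bond orders are Wiberg's, from GFN2-xTB. For the proton H6 you read an N6-H6 bond order of 0.67 at the saddle point and an H6-O3 bond order of 0.22. For the proton H2 you read an N2-H2 bond order of 0.33 and an O7-H2 bond order of 0.53. The heavy atoms have their say too, with a C9-O7 bond order of 1.12 and an O3-C1 bond order of 1.37.

What about the distances? Begin with H6, the proton on N6. The reactant has N6-H6 of length 1.04 Å at the start of the path. Beside it stands an N6-H6 distance of 1.11 Å in the transition state. On the pyridone side you find an H6-O3 distance of 1.45 Å in the transition structure, and the product has H6-O3 at 1.00 Å at the product end of the path.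

Turn to H2, the proton on N2. The reactant has an N2-H2 distance of 1.04 Å at the path's start. Then comes an N2-H2 distance of 1.38 Å at the transition state. The forecast of 1.22 Å for N2-H2 proved 0.16 Å too short.

O7 is the receiving atom. The product has O7-H2 at 1.00 Å in the path's last minimum. Beside it stands an O7-H2 distance of 1.13 Å at the saddle point. The forecast of 1.30 Å for O7-H2 proved 0.17 Å too long. The potential was fitted to ωB97M-V with def2-TZVPD. A shift fitted to DFT on steps of this kind lowered the energy of the saddle point by three tenths of a kcal/mol.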